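What can be read off before any energy is known? The reaction `CS/[CH:8]=[CH:5]/[CH:7]=[CH2:2].c1cc(C[CH:4]=[O:1])co1>>CS[C@@H:8]1[CH:5]=[CH:7][CH2:2][C@@H:4](Cc2ccoc2)[O:1]1` joins the diene `[CH2:2]=[CH:7]/[CH:5]=[CH:8]/SC` to the aldehyde `[O:1]=[CH:4]Cc1ccoc1`. The methylthio group sits on C8, a diene end that gains a bond. The other diene end, C2, is a methylene, and C4 is the carbonyl carbon, bonded to O1. The reaction to compare is `[CH2:2]=[CH:7][CH:5]=[CH2:8].c1cc(C[CH:4]=[O:1])co1>>c1cc(C[C@@H:4]2[CH2:2][CH:7]=[CH:5][CH2:8][O:1]2)co1`, with the same aldehyde and the diene `[CH2:2]=[CH:7][CH:5]=[CH2:8]`, where C8 carries hydrogen in place of the methylthio group. In each reaction C2-C4 and C8-O1 form, and each drawn product holds a ring of six atoms. What has to be known, then, is what a group on a bond-forming carbon does to the barrier.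

From the structures one would expect the diene to act as the electron donor and C4 as the electrophilic site. The forecaster reasoned that positive charge would gather on C8 as the carbon awaiting O1. It argued that a sulfur lone pair would stabilize that charge, whereas a bare methylene end could not. Sulfur should also raise the filled orbitals of the diene and enlarge the coefficient at C2. The forecaster judged that these gains would outweigh a small cost from the group on a diene end. The forecaster concluded that the methylthio member would have the lower barrier, and it guessed a size for the gap.

The setting, unless another is named: electronic energy, ωB97M-V/def2-TZVP//B3LYP-D3(BJ)/def2-SVP, the gas phase, with a barrier measured from the separated molecules. Each member's transition state is the exo one; the endo paths are not compared here. The blind forecast that the methylthio member would have the lower barrier holds: the barrier in electronic energy above the separated molecules at ωB97M-V/def2-TZVP//B3LYP-D3(BJ)/def2-SVP in the gas phase for the hydrogen member, 25.4 kcal/mol, is higher than that for the methylthio member, 19.7 kcal/mol. On the gap itself, the blind forecast of 3.0 kcal/mol for the gap by which the methylthio member would lie below the other, both barriers taken in electronic energy above the separated molecules at ωB97M-V/def2-TZVP//B3LYP-D3(BJ)/def2-SVP in the gas phase, came out 2.7 kcal/mol too small. Set member against member, the barrier in electronic energy above the separated molecules at ωB97M-V/def2-TZVP//B3LYP-D3(BJ)/def2-SVP in the gas phase of the methylthio member lies 5.7 kcal/mol below that of the hydrogen member.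

A barrier alone does not say what happens at the reacting atoms. The group stands on C8. How long is the bond forming there? C8-O1 at the transition state of the hydrogen member, 2.05 Å, is shorter than that bond at the transition state of the methylthio member, 2.20 Å. And the new bond at the other diene end? C2-C4 at the transition state of the methylthio member, 1.93 Å, is shorter than that bond at the transition state of the hydrogen member, 2.04 Å.

Distances need a second measure beside them. Bond orders are Wiberg bond orders in the IAO basis, at B3LYP-D3(BJ)/def2-SVP. How far have the forming bonds come? The mean share of their change in bond order that the two forming bonds have made at the transition state of the hydrogen member, 42%, and that at the transition state of the methylthio member, 39%, are about the same. Which bond of the methylthio member stands further on? At the transition state of the methylthio member, C8-O1 is less advanced than C2-C4. How evenly do the two bonds change in each member? The synchronicity at the transition state of the hydrogen member, 0.86, is larger than that at the transition state of the methylthio member, 0.63. Where on the path does each transition state stand? The transition state of the hydrogen member is central, and the transition state of the methylthio member is early.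

Where does the step end? The reaction energy in electronic energy between the separate, relaxed molecules of the two sides at ωB97M-V/def2-TZVP//B3LYP-D3(BJ)/def2-SVP in the gas phase for the methylthio member, -31.5 kcal/mol, is lower than that for the hydrogen member, -27.7 kcal/mol. What does the level of the geometries give for the two barriers? The barrier in electronic energy above the separated molecules at B3LYP-D3(BJ)/def2-SVP in the gas phase for the methylthio member, 14.6 kcal/mol, is lower than that for the hydrogen member, 20.1 kcal/mol.

Does the barrier go along with the C2-C4 distance at the transition state?

In this pair the lower barrier in electronic energy above the separated molecules at ωB97M-V/def2-TZVP//B3LYP-D3(BJ)/def2-SVP in the gas phase goes with the shorter C2-C4 distance at the transition state.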